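`C[CH2:5][NH:2][CH:6]=[O:9]`

C5-O9 has to be made and C5-N2 broken on the way across `C[CH2:5][NH:2][CH:6]=[O:9]>>[H]/[N:2]=[CH:6]/[O:9][CH2:5]C`. What changes in this step is this: a carbon-oxygen bond forms, a carbon-nitrogen bond breaks, a carbon-nitrogen single bond becomes a double bond and a carbon-oxygen double bond becomes a single bond; the class of this step holds steps that start from one molecule, taken from two public data sets and computed anew, that share one pattern of such changes with it. The sorting looks at the changing bonds and at which of them share an atom, at nothing beyond in the molecule; the members hold up to 10 non-hydrogen atoms.

What is the starting molecule? `C[CH2:5][NH:2][CH:6]=[O:9]` is a formamide with an ethyl group on its nitrogen. N2 carries three partners: its hydrogen, the methylene carbon C5 of the ethyl group, and the carbonyl carbon C6. C6 bears a hydrogen of its own and the double bond to O9, and O9 is bonded to C6 alone. C5 bears two hydrogens and the methyl carbon of the ethyl group.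

Which atoms take part in the change? The ethyl group passes through its carbon C5 from N2 to O9, on the other end of the carbonyl carbon. N2-C6 rises to a double bond and C6-O9 drops to a single bond. At the saddle point the reacting atoms C5, N2, C6 and O9 form a ring of four atoms.

What is new in the product? `[H]/[N:2]=[CH:6]/[O:9][CH2:5]C` is an imidate, the ethyl ester of formimidic acid: O9 now bears the ethyl group and a single bond to C6, and N2 bears its hydrogen and a double bond to C6.

Both barriers are electronic energies in the gas phase, counted from the minimum at the reactant end of the path, on geometries from B3LYP-D3(BJ)/def2-SVP.

From B3LYP/def2-SVP to B3LYP-D3(BJ)/def2-SVP this step's barrier goes from 71.9 kcal/mol to 71.4 kcal/mol: by -0.5 kcal/mol. That move has a median of +0.3 kcal/mol in its class (122 steps computed alike) and runs from -0.5 kcal/mol to +1.0 kcal/mol in eight of ten: this step lies at the lower edge of that span. The class's median move is small, +0.3 kcal/mol, so it is the allowance that counts; for a next step of this class computed alike, add the class's median to its barrier at B3LYP/def2-SVP and allow 0.8 kcal/mol either way for the barrier at B3LYP-D3(BJ)/def2-SVP: it held in eight of ten or more of these steps. Left as it stands, this step's 71.9 kcal/mol at B3LYP/def2-SVP lies 0.5 kcal/mol from its barrier at B3LYP-D3(BJ)/def2-SVP; adding the median gives 72.2 kcal/mol and leaves 0.8 kcal/mol: within the allowance; for this one step adding the median widens the miss. The 122 steps counted include this step.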